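`C[C@H:3](C1CCC1)[OH:4].C/[CH:9]=[N:5]/C`

C3 of the alcohol `C[C@H:3](C1CCC1)[OH:4]` carries a methyl group, a cyclobutyl ring, the hydroxyl oxygen O4 and one hydrogen, H3, and it is a stereocentre as drawn; O4 in turn carries H4. In the imine `C/[CH:9]=[N:5]/C`, a double bond joins C9 to N5; C9 bears a methyl group and one hydrogen, and N5 bears a methyl group and no hydrogen. The step as drawn is `C[C@H:3](C1CCC1)[OH:4].C/[CH:9]=[N:5]/C>>C[C:3](C1CCC1)=[O:4].C[CH2:9][NH:5]C`. As drawn, from left to right, this step is an uncatalysed transfer of two hydrogens from an alcohol to an imine.

Two hydrogens leave the alcohol, one from carbon and one from oxygen, and they end up on different atoms of the imine. H3 passes from carbon to carbon: H3-C3 breaks and H3-C9 forms. H4 passes from oxygen to nitrogen: O4-H4 breaks and H4-N5 forms. C3-O4 rises to a double bond. C9-N5 drops to a single bond. The cyclobutyl ring is attached directly to C3, the carbon that gives up H3, and none of its four ring bonds changes; the three methyl groups stay as they are too. In the ketone `C[C:3](C1CCC1)=[O:4]`, C3 bears the methyl group, the ring and the doubly bonded O4, and its stereocentre is gone. In the amine `C[CH2:9][NH:5]C`, C9 now bears two hydrogens beside its methyl group, and N5 bears one hydrogen between its two carbons.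

Counted from the separated molecules: electronic energies, gas phase, geometries from B3LYP-D3(BJ)/def2-SVP throughout. +10.2 kcal/mol: by so much this step's barrier moves from B3LYP-D3(BJ)/def2-SVP, 18.5 kcal/mol, to ωB97M-V/def2-TZVP, 28.7 kcal/mol. Over 50 steps of the class, computed alike, that change has a median of +10.6 kcal/mol; its middle eight tenths run from +10.3 kcal/mol to +12.3 kcal/mol: this step lies under the lower end of that span. The barrier at B3LYP-D3(BJ)/def2-SVP with the class's median added came within 1.7 kcal/mol of the barrier at ωB97M-V/def2-TZVP in eight of ten or more of these steps: allow for as much on a next step of the class. On this step itself 18.5 kcal/mol with the median added gives 29.1 kcal/mol, 0.4 kcal/mol from the 28.7 kcal/mol at ωB97M-V/def2-TZVP: within that allowance; the allowance is the longer of the span's two sides, so a step beyond the span's nearer end can still lie within the allowance; without the median added the miss is 10.2 kcal/mol; this step is itself among the 50 steps counted.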